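In `C/[N:4]=[N+:1](\C)[N-:3]c1ccccc1` a chain of three nitrogens carries a methyl group on N4, a methyl group on the central N1 and a phenyl ring on N3. As drawn, N1 bears the formal positive charge and N3 the formal negative charge. In `[CH:6]#[C:8]OC` the triple bond joins C6, which bears a hydrogen, to C8, which bears a methoxy group. The reaction as drawn is `C/[N:4]=[N+:1](\C)[N-:3]c1ccccc1.CO[C:8]#[CH:6]>>CO[C:8]1=[CH:6][N:4](C)[N:1](C)[N:3]1c1ccccc1`. As drawn, from left to right, this step is a 1,3-dipolar cycloaddition of an azimine to an alkyne. Two bonds form, N4-C6 and N3-C8. N4-N1 drops to a single bond, and C6-C8 drops to a double bond. The product is a ring of five atoms in which N3, with its phenyl ring, stands next to C8, with its methoxy group.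

From these structures the forecaster reasoned that the azimine was strongly electron-rich with a high-lying occupied orbital. The alkyne was also expected to be electron-rich with a raised empty orbital, which should weaken the main interaction between the two molecules. The forecaster argued that joining the anionic N3 to the methoxy-bearing C8 was electronically mismatched and should add to the cost, but this premise was mistaken, since the methoxy group makes C6 the nucleophilic carbon and C8 the better partner for an anionic atom. Bending the alkyne and pyramidalizing the three nitrogens was expected to demand a moderate distortion. Given the supposed mismatch, the forecaster concluded that the barrier should stand somewhat above that of a matched pairing. For the overall energy change, the forecaster reasoned that two strong new nitrogen-carbon bonds and a high-energy dipole should make the step clearly exothermic. It reasoned that three adjacent nitrogen lone pairs should limit the gain.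

For the numbers that follow, energies are given in electronic energy at ωB97M-V/def2-TZVP//B3LYP-D3(BJ)/def2-SVP in the gas phase, unless something else is named, and a barrier is counted from the separated molecules. The calculation arrives at a barrier of 13.3 kcal/mol in electronic energy above the separated molecules at ωB97M-V/def2-TZVP//B3LYP-D3(BJ)/def2-SVP in the gas phase. As for the climb itself, the blind forecast of 20.0 kcal/mol for the barrier in electronic energy above the separated molecules at ωB97M-V/def2-TZVP//B3LYP-D3(BJ)/def2-SVP in the gas phase was 6.7 kcal/mol too high.

The same structures can be taken through other levels of theory. Across these levels, the barrier in electronic energy above the separated molecules in the gas phase, always with the saddle point and the minima on both sides as optimised at B3LYP-D3(BJ)/def2-SVP, comes to 7.6 kcal/mol at B3LYP-D3(BJ)/def2-SVP, 15.4 kcal/mol at B3LYP/6-31G(d), 11.6 kcal/mol at PBE0-D3(BJ)/def2-TZVP, 15.7 kcal/mol at ωB97X-D/def2-TZVP and 13.3 kcal/mol at ωB97M-V/def2-TZVP. Taken one by one, set against B3LYP-D3(BJ)/def2-SVP, B3LYP/6-31G(d)//B3LYP-D3(BJ)/def2-SVP raises the barrier, counted from the separated molecules, by 7.8 kcal/mol, both in electronic energy in the gas phase. In the same way, set against B3LYP-D3(BJ)/def2-SVP, PBE0-D3(BJ)/def2-TZVP//B3LYP-D3(BJ)/def2-SVP raises the barrier, counted from the separated molecules, by 4.0 kcal/mol, both in electronic energy in the gas phase. Likewise, set against B3LYP-D3(BJ)/def2-SVP, ωB97X-D/def2-TZVP//B3LYP-D3(BJ)/def2-SVP raises the barrier, counted from the separated molecules, by 8.1 kcal/mol, both in electronic energy in the gas phase.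

Continuum models of two solvents come last. For acetonitrile, going from the gas phase to a conductor-like polarizable continuum model of acetonitrile at B3LYP-D3(BJ)/def2-SVP, in electronic energy, raises the barrier, counted from the separated molecules, by 5.8 kcal/mol. With the second acetonitrile model, going from the gas phase to the SMD (solvation model based on density) continuum model of acetonitrile at B3LYP-D3(BJ)/def2-SVP, in electronic energy, raises the barrier, counted from the separated molecules, by 4.8 kcal/mol. For toluene, going from the gas phase to a conductor-like polarizable continuum model of toluene at B3LYP-D3(BJ)/def2-SVP, in electronic energy, raises the barrier, counted from the separated molecules, by 3.1 kcal/mol. With the second toluene model, going from the gas phase to the SMD (solvation model based on density) continuum model of toluene at B3LYP-D3(BJ)/def2-SVP, in electronic energy, raises the barrier, counted from the separated molecules, by 1.7 kcal/mol.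

The step leads to the ring `COC1=CN(C)N(C)N1c1ccccc1`. The path ends with a reaction energy in electronic energy between the minima at the two ends of the path at ωB97M-V/def2-TZVP//B3LYP-D3(BJ)/def2-SVP in the gas phase that comes to -56.7 kcal/mol. The geometry's own level yields a reaction energy in electronic energy between the minima at the two ends of the path at B3LYP-D3(BJ)/def2-SVP in the gas phase that comes to -53.5 kcal/mol. The two sides give a reaction energy in electronic energy between the separate, relaxed molecules of the two sides at ωB97M-V/def2-TZVP//B3LYP-D3(BJ)/def2-SVP in the gas phase that comes to -74.0 kcal/mol. On the overall energy change, the blind forecast of -38.0 kcal/mol for the reaction energy in electronic energy between the separate, relaxed molecules of the two sides at ωB97M-V/def2-TZVP//B3LYP-D3(BJ)/def2-SVP in the gas phase was 36.0 kcal/mol too high.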